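`[CH2:1]=[N+:8]=[N-:3].O=[N+]([O-])c1ccc([C:4](c2ccccc2)=[S:2])cc1`

The bonds that have to be made and broken lie between the labelled atoms C1, S2, N3, C4 and N8 of the reaction `[CH2:1]=[N+:8]=[N-:3].O=[N+]([O-])c1ccc([C:4](c2ccccc2)=[S:2])cc1>>O=[N+]([O-])c1ccc([C@@:4]2(c3ccccc3)[N:3]=[N:8][CH2:1][S:2]2)cc1`. As drawn, from left to right, this step is a 1,3-dipolar cycloaddition of a diazo compound to a thiocarbonyl group. The other way round in which these two partners could join is not computed here, so this calculation says nothing on which way round is preferred. The left side holds two molecules. One is diazomethane, `[CH2:1]=[N+:8]=[N-:3]`, whose carbon C1 carries two hydrogens and a double bond to the central nitrogen N8; N8 bears the formal positive charge and the terminal nitrogen N3 the formal negative charge. The other is a diaryl thioketone, `O=[N+]([O-])c1ccc([C:4](=[S:2])c2ccccc2)cc1`, with a double bond between the thiocarbonyl carbon C4 and the sulfur S2. C4 bears a phenyl group and a para-nitrophenyl group. The right side holds one neutral molecule, `O=[N+]([O-])c1ccc([C@@:4]2(c3ccccc3)[N:3]=[N:8][CH2:1][S:2]2)cc1`, built on a five-membered ring of one sulfur, two nitrogen and two carbon atoms. Diazomethane supplies C1, N8 and N3 to this ring, and the thioketone supplies S2 and C4. The new bond C1-S2 forms between the methylene carbon and the sulfur. The new bond N3-C4 forms between the terminal nitrogen and the thiocarbonyl carbon. C1-N8 drops to a single bond, and S2-C4 drops to a single bond. The formal charges on N8 and N3 are gone on the product side. With its two different aryl groups, S2 and N3, the carbon C4 is a stereocentre in the product, and the drawing gives one configuration at it. In this class two molecules become one; the two reaction energies told here are taken between the separate, relaxed molecules of the two sides, as the product side's energy less the reactant side's; the geometries, the harmonic frequencies and the energies all come from one level, B3LYP-D3(BJ)/def2-SVP in the gas phase; 298.15 K, every species an ideal gas at 1 atm. The electronic reaction energy of this step, -23.7 kcal/mol, becomes -8.0 kcal/mol in free energy: the correction amounts to +15.7 kcal/mol. +13.0 kcal/mol is the entropy term by itself: two freely moving molecules have become one, which trades translation and rotation for vibration; the rest of the correction, +2.7 kcal/mol, is zero-point energy and thermal enthalpy. Over 22,021 computed steps of every class in which two molecules become one (up to 28 non-hydrogen atoms), the corrections centre on a median of +18.1 kcal/mol, with four in five between +16.1 kcal/mol and +19.7 kcal/mol; for a step whose class is not counted, that gives: electronic reaction energy plus 18.1 kcal/mol, margin 2.0 kcal/mol. The margin is too narrow for some kinds of joining, though, whose correction is only about 15 kcal/mol. Narrowed to this class (71 counted steps) the median correction is +17.6 kcal/mol and four in five fall between +16.5 kcal/mol and +18.5 kcal/mol; this step lies under that range. To estimate the reaction energy in free energy of a further step of this class, add 17.6 kcal/mol to its electronic reaction energy and allow 1.1 kcal/mol, as far as that range reaches from the median; a margin here is on the correction alone, not on the reaction energy's own accuracy. This step by the coarser rule: -5.6 kcal/mol, against -8.0 kcal/mol from the calculation, a gap of 2.4 kcal/mol, outside that rule's margin of 2.0 kcal/mol. The class's rule on this step: -23.7 kcal/mol plus 17.6 kcal/mol gives -6.1 kcal/mol, 1.9 kcal/mol from the computed -8.0 kcal/mol, outside the class's margin of 1.1 kcal/mol; the nearer estimate is the class's. With the geometries unchanged, a better level, ωB97M-V/def2-TZVP, gives this step an electronic reaction energy of -31.2 kcal/mol.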